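`C/[C:1](N)=[CH:4]/C[CH:5]=O`

An amino group and a methyl group sit on C1, one end of the carbon-carbon double bond, and an aldehyde group stands one methylene group away from the other end, C4, in the reactant of `C/[C:1](N)=[CH:4]/C[CH:5]=O>>C[CH:1](N)[CH:4]1C[C:5]1=O`. The bonds that change in this step: a carbon-carbon bond forms, a carbon-hydrogen bond forms, a carbon-hydrogen bond breaks and a carbon-carbon double bond becomes a single bond; the members of its class, steps that start from one molecule, drawn from a public data set and recomputed here, share this pattern. Membership goes by the changing bonds and by which of them share an atom, not by what else the molecule bears; the largest member has 9 non-hydrogen atoms.

The reactant is an open chain of five carbons: the methyl carbon, C1, C4, the methylene carbon and the aldehyde carbon C5. C1 carries the methyl group and the amino group, and it has no hydrogen of its own. C4 carries one hydrogen and the methylene group. C5 carries the carbonyl oxygen and H5, the aldehyde hydrogen. In the reactant, the methylene carbon stands between C4 and C5, and three bonds separate C5 from C1. The C5-H5 bond breaks and the C1-H5 bond forms, which places H5 on C1. The C5-C4 bond forms, and C1-C4 drops to a single bond. At the saddle point, C1, C4, C5 and H5 form a ring of four atoms. The product contains a new ring of three carbons, made up of C4, the methylene carbon and C5, and it is a cyclopropanone. C5 is now the ring's carbonyl carbon, and C4 bears the side chain, in which C1 now holds the former H5, the methyl group and the amino group.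

The two barriers are taken from the minimum at the reactant end of the path; one level serves throughout, B3LYP-D3(BJ)/def2-SVP, for geometries and harmonic frequencies too; free energies are for an ideal gas at 1 atm, 298.15 K; in this class one molecule passes through the saddle point. Three terms lead from the electronic barrier to the free energy of activation: zero-point energy, thermal enthalpy, and minus the temperature times the entropy, each as a change. The electronic barrier of this step, 68.9 kcal/mol, becomes 68.2 kcal/mol in free energy: the correction amounts to -0.7 kcal/mol. 53 steps of the class are counted: their median correction is -3.0 kcal/mol, and four of five run from -4.1 kcal/mol to -1.1 kcal/mol; this step's correction lies over that range. With 3.0 kcal/mol taken off, the electronic barrier met the barrier in free energy within 1.9 kcal/mol in at least four of five counted steps; the same serves for a further step of the class. The rule's answer for this step is 65.9 kcal/mol, the calculated barrier 68.2 kcal/mol; they part by 2.3 kcal/mol: outside the margin.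

How often such an estimate holds was counted on some computed cases of the class; for further cases it may hold less often.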